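A: Here is the reaction as drawn: `c1cc(/[CH:8]=[CH:2]/[CH2:4][O:1][CH:7]=[CH2:5])co1>>c1cc([C@H:8]([CH2:5][CH:7]=[O:1])[CH:2]=[CH2:4])co1`. C8 carries a furan ring, attached through a ring carbon that has no bond to the ring oxygen, and C8 is double-bonded to C2.

B: And what sits on the other side of C2?

A: C2 is bonded to the methylene carbon C4, and C4 carries the ether oxygen O1. On its other side O1 is bonded to C7, and C7 is double-bonded to the terminal methylene carbon C5. The reactant is therefore an allyl vinyl ether with the furan ring on the allyl terminus C8.

B: Walk along the chain for me.

A: C5, C7, O1, C4, C2, C8: six atoms in a row, with a double bond at each end. C5 and C8 are the two termini.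

B: What has happened to them in the product?

A: C5 and C8 are now joined by a carbon-carbon bond, and the carbon-oxygen bond at the methylene carbon C4 is gone. C7 and O1 have become an aldehyde group, and C2 and C4 have become a terminal vinyl group on C8. This is a Claisen rearrangement.

B: What does C8 carry in the product?

A: It carries one hydrogen, the furan ring, the vinyl group and C5, so it is a stereocentre. The furan ring keeps all its bonds as drawn.

B: What arrangement do the atoms take on the way?

A: At the saddle point the reacting atoms form a ring of six atoms, in a chair.

B: And what does passing through that chair cost?

A: Energies are electronic, at B3LYP-D3(BJ)/def2-SVP; the barrier is counted from the minimum at the reactant end of the path; each number in a solvent rests on single points at the gas-phase geometries and is set against the gas phase; 0.5 kcal/mol or less counts as about the same.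

B: For this rearrangement the calculation finds a barrier of 26.5 kcal/mol in the gas phase.

A: In the conductor-like model acetonitrile lowers the barrier by 1.0 kcal/mol and toluene lowers it by 0.5 kcal/mol: the second counts as about the same as in the gas phase.

B: In SMD acetonitrile lowers the barrier by 0.5 kcal/mol and toluene lowers it by 0.2 kcal/mol: both count as about the same as in the gas phase.

A: Which of the two continuum models is used, the conductor-like one or SMD, moves the barrier by no more than 0.5 kcal/mol for either solvent.

B: By charge is meant the IAO charge.

A: The labelled atoms are the ether oxygen O1, the allyl carbons C4, C2 and C8, and the vinyl carbons C7 and C5; at them C5-C8 forms, O1-C4 breaks, C7-O1 rises to a double bond, C4-C2 rises to a double bond, C5-C7 drops to a single bond and C2-C8 drops to a single bond.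

B: At the transition state the labelled atoms bear 0.15 e more charge, signs aside, than at the reactant end of the path.

A: Take 100 steps computed alike whose labelled atoms bear over 0.10 e more charge, signs aside, at the transition state: acetonitrile in the conductor-like model lowers the barrier in 64 of them, leaves it about the same in 20 and raises it in 16; this step is among the 64 with the lower barrier; in SMD acetonitrile leaves this step's barrier about the same.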